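`CS[C:1](=[S:6])[O:9][c:4]1ccccc1-c1ccc(Br)cc1>>CS[C:1]([S:6][c:4]1ccccc1-c1ccc(Br)cc1)=[O:9]`

`COC(=O)c1cccc[c:4]1[O:9][C:1](SC)=[S:6]>>COC(=O)c1cccc[c:4]1[S:6][C:1](SC)=[O:9]`

The two reactions drawn here belong to one class: read from left to right, each is a 1,3 shift of an aryl group from oxygen to sulfur in O-aryl thiono compounds.

One group is swapped between these two structures: the ring substituent is a 4-bromophenyl group in the 4-bromophenyl member and a methoxycarbonyl group in the methoxycarbonyl member. The rest of the drawing is the same in both. Each reactant is a dithiocarbonate: a benzene ring joined through oxygen O9 to the thiocarbonyl carbon C1. C1 is double-bonded to sulfur S6 and also carries a methylthio group. C4 is the ring carbon that holds O9.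

In both reactions the new bond is C4-S6, and the bond that breaks is C4-O9. Around C1, O9-C1 rises to a double bond and C1-S6 drops to a single bond.

The changed group stands on the ring carbon next to C4, ortho to the oxygen. It sits on no atom that gains or loses a bond. In the 4-bromophenyl member, that neighbouring carbon is joined to a second benzene ring, which has bromine at its para position. In the methoxycarbonyl member, the same carbon carries a methyl ester.

Each product has the aryl ring on S6. C1 is now a carbonyl carbon with O9, and it holds S6 and the methylthio group. The changed group stays on the carbon next to C4.

The level B3LYP-D3(BJ)/def2-SVP and the gas phase apply to every barrier here; at 1.0 kcal/mol or less a gap counts as too close to call; each structure is optimised at B3LYP-D3(BJ)/def2-SVP, and the harmonic frequencies are computed on it at the same level; both members' barriers are counted from the reactant at its lowest located minimum; a free energy here means 298.15 K and an ideal gas at 1 atm for every molecule.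

In electronic energy the barrier is 40.8 kcal/mol for the 4-bromophenyl member and 39.6 kcal/mol for the methoxycarbonyl member: the two lie 1.2 kcal/mol apart, and the methoxycarbonyl member has the lower barrier.

The 4-bromophenyl member's barrier stands at 39.4 kcal/mol and the methoxycarbonyl member's at 38.1 kcal/mol in free energy; the gap is 1.3 kcal/mol, and the lower barrier is the methoxycarbonyl member's.

Between electronic energy and free energy the two barriers move by -1.4 kcal/mol (the 4-bromophenyl member) and -1.5 kcal/mol (the methoxycarbonyl member); with its sign, as the methoxycarbonyl member's barrier less the 4-bromophenyl member's, the gap reads -1.2 kcal/mol and then -1.3 kcal/mol: a move of 0.1 kcal/mol.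

With 160 pairs of 145 reactions of this class counted, barriers move by 1.4 kcal/mol in the median, gaps by 0.3 kcal/mol, each taken without its sign; in eight of ten pairs the gap moves by 0.5 kcal/mol at most; 41 of the pairs have a gap that is called in electronic energy: in free energy the order is kept in 29 of these, turned round in none and too close to call in 12; this pair is one of those counted.

Should a further pair of this class come up, carry the gap over from electronic energy to free energy unchanged and allow 0.5 kcal/mol, which covers eight cases of ten; the barriers themselves move at least twice as far: 1.4 kcal/mol in the median against 0.3 kcal/mol; the 0.5 kcal/mol comes from the spread of the gaps' moves and says nothing of the error of the harmonic treatment.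

For this pair the gap's move is 0.1 kcal/mol: within the 0.5 kcal/mol that covers eight cases of ten; the methoxycarbonyl member has the lower barrier in electronic energy and in free energy alike: the order holds.

How often such an estimate holds was counted on some computed cases of the class; for further cases it may hold less often.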